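`c1ccc(OC[C:3]2([F:9])[N:6]=[N:7]2)cc1`

Note to self on one step. C3 bears F9 and a methylene carbon, and that methylene carbon is bonded to the oxygen of a phenoxy group: `c1ccc(OC[C:3]2([F:9])[N:6]=[N:7]2)cc1>>c1ccc(OC[C:3][F:9])cc1.[N:6]#[N:7]`. The step drawn here, read from left to right, is a loss of dinitrogen from a diazirine to a carbene.

The left side holds one molecule, `[F:9][C:3]1(COc2ccccc2)[N:6]=[N:7]1`. Its ring has three atoms, one carbon and two nitrogens, and the two nitrogens share a double bond. C3 is the ring carbon, with single bonds to N6 and N7, and its four neighbours are N6, N7, F9 and the methylene carbon. Neither nitrogen carries a hydrogen or any other group beyond the ring bonds. The right side holds two molecules. One is the carbene `[F:9][C:3]COc1ccccc1`, where C3 has two neighbours, F9 and the methylene carbon. The other is dinitrogen, `[N:6]#[N:7]`, with N6 and N7 joined by a triple bond and bonded to nothing else. C3-N6 and C3-N7 break; these are the two bonds lost. No bond joins a new pair of atoms on the product side. N6-N7 is drawn double on the left and triple on the right. C3 has no hydrogen on either side.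

The geometries come from B3LYP-D3(BJ)/def2-SVP and stay the same at both levels; the energies are electronic, in the gas phase; reaction energies are differences between the separate, relaxed molecules of the two sides. The reaction energy of this step is 13.7 kcal/mol at B3LYP-D3(BJ)/def2-SVP, 5.9 kcal/mol at B3LYP-D3(BJ)/def2-TZVP: a shift of -7.8 kcal/mol. Over 106 counted steps of this class, the shift has a median of -7.9 kcal/mol, eight of ten from -8.5 kcal/mol to -7.2 kcal/mol; this step is among those counted and lies inside that span. On a further step of the class, the class's rule gives that step's reaction energy at B3LYP-D3(BJ)/def2-TZVP as the one at B3LYP-D3(BJ)/def2-SVP less 7.9 kcal/mol, give or take 0.7 kcal/mol (how far that span reaches from its median); the margin tells how well the one level can stand in for the other in this class, not how accurate either is. Worked on this step, 13.7 kcal/mol less 7.9 kcal/mol makes 5.8 kcal/mol; the value computed at B3LYP-D3(BJ)/def2-TZVP is 5.9 kcal/mol, 0.1 kcal/mol away, inside the margin; the rule aside, 7.8 kcal/mol separates the value at B3LYP-D3(BJ)/def2-SVP from the value at B3LYP-D3(BJ)/def2-TZVP.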